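What has to be made and what has to be broken in `C1CC1[N+:9](=[CH2:2])[O-:5].C1COC([C:1]#[N:6])O1>>C1COC([C:1]2=[N:6][CH2:2][N:9](C3CC3)[O:5]2)O1`?

The step drawn here, read from left to right, is a 1,3-dipolar cycloaddition of a nitrone to a nitrile.

Two bonds have to be made: C2-N6 and O5-C1. As drawn, no bond breaks outright. C2-N9 drops to a single bond, and N6-C1 drops from a triple to a double bond.

Which atoms does the nitrone bring? It brings a chain of three reacting atoms: C2, N9 and O5. C2 is a methylene end with two hydrogens, doubly bonded to N9. N9 carries the formal positive charge and a cyclopropyl group, a ring of three carbons. O5 carries the formal negative charge, and N9 is its one partner.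

Which atoms does the nitrile bring? It brings two reacting atoms, C1 and N6, joined by the triple bond. N6 is the terminal atom of the cyano group and has no other partner. C1 is the cyano carbon, and its remaining bond goes to a carbon of a dioxolane, a ring of five atoms with two oxygens and three carbons. That ring carbon stands between the two ring oxygens and bears one hydrogen.

Which end meets which? The methylene carbon C2 meets the nitrogen N6, and the oxygen O5 meets the carbon C1. The two ends of the nitrone chain are thus bridged by the two atoms of the nitrile.

What happens to the rings already present? Neither has a bond among those that change: the cyclopropyl group stays on N9, and the dioxolane stays on C1.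

What is new in the product? The drawn product carries no formal charges. The two new bonds close a ring of five atoms, C1, N6, C2, N9 and O5, with its one double bond between C1 and N6. C1 now bears O5, N6 and the dioxolane; N9 bears C2, O5 and the cyclopropyl group.

Counted from the separated molecules; in this class two molecules meet at the saddle point; all at B3LYP-D3(BJ)/def2-SVP, geometries and harmonic frequencies too, as ideal gases at 298.15 K and 1 atm each. Added here are the changes in zero-point energy and thermal enthalpy and the entropy term, which is minus the temperature times the change in entropy. 6.1 kcal/mol in electronic energy, 21.2 kcal/mol in free energy: a correction of +15.1 kcal/mol. By itself the entropy term is +13.9 kcal/mol: two molecules that moved freely are one unit at the saddle point, and that motion is now vibration. Four in five of 49 counted reactions of the class show a correction from +13.5 kcal/mol to +14.8 kcal/mol, median +14.1 kcal/mol; here it lies over that range. Adding 14.1 kcal/mol to the electronic barrier of each of these reactions gave the one in free energy to within 0.7 kcal/mol in at least four cases in five: the margin to keep. 6.1 kcal/mol plus 14.1 kcal/mol makes 20.2 kcal/mol; computed: 21.2 kcal/mol; the gap, 1.0 kcal/mol, lies outside the margin.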